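A: Take the groups around the reacting atoms in `C[N+:6](=[CH2:4])[CH-:3]/[C:10](C)=[C:2](/[N+](=O)[O-])[CH3:5]>>C[N:6]([CH3:4])/[CH:3]=[C:10](/C)[C:2]([N+](=O)[O-])=[CH2:5]`. C5 is a methyl carbon on C2, and C2 also carries the nitro group. C4 is the methylene end on N6, and N6 also carries a methyl group and C3. C10, between C2 and C3, carries another methyl group.

B: So what moves?

A: H5 travels from C5 to C4: H5-C5 breaks and H5-C4 forms. In the drawn product, C5-C2 and C10-C3 are double bonds, while C2-C10 and N6-C4 are single bonds.

A: The step drawn here, read from left to right, is a [1,6] shift of hydrogen from a methyl group, cis to the dipole on the far carbon of the vinyl group, to the methylene end of a vinyl azomethine ylide, giving an N-methyl-1-aminodiene.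

B: How high is the saddle point of this shift? And how many different numbers can that one saddle point carry as its barrier?

A: Let us fix the convention: unless the sentence names something else, read every energy as electronic energy at ωB97M-V/def2-TZVP on geometries from B3LYP-D3(BJ)/def2-SVP in the gas phase and every barrier as measured from the minimum at the reactant end of the path. On that footing, the calculation finds a 7.1 kcal/mol barrier in electronic energy above the minimum at the reactant end of the path at ωB97M-V/def2-TZVP//B3LYP-D3(BJ)/def2-SVP in the gas phase.

B: That is the bare electronic figure. What happens with zero-point energy?

A: The step then shows a 5.1 kcal/mol barrier in electronic energy with zero-point energy above the minimum at the reactant end of the path at ωB97M-V/def2-TZVP//B3LYP-D3(BJ)/def2-SVP in the gas phase.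

B: And with enthalpy?

A: Here the same saddle point has a 4.4 kcal/mol barrier in enthalpy above the minimum at the reactant end of the path at ωB97M-V/def2-TZVP//B3LYP-D3(BJ)/def2-SVP in the gas phase.

B: Free energy next?

A: The harmonic treatment yields a 6.0 kcal/mol barrier in free energy (harmonic, 1 atm) above the minimum at the reactant end of the path at ωB97M-V/def2-TZVP//B3LYP-D3(BJ)/def2-SVP in the gas phase.

B: What about the low modes?

A: Their treatment after Grimme brings a 5.8 kcal/mol barrier in free energy (low modes after Grimme, 1 atm) above the minimum at the reactant end of the path at ωB97M-V/def2-TZVP//B3LYP-D3(BJ)/def2-SVP in the gas phase.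

B: And what of the standard state?

A: The standard state of a free energy for dissolved species is the reference concentration at which each species is counted, in place of a reference pressure. The harmonic treatment there has a 6.0 kcal/mol barrier in free energy (harmonic, 1 M) above the minimum at the reactant end of the path at ωB97M-V/def2-TZVP//B3LYP-D3(BJ)/def2-SVP in the gas phase. With the Grimme treatment, the step carries a 5.8 kcal/mol barrier in free energy (low modes after Grimme, 1 M) above the minimum at the reactant end of the path at ωB97M-V/def2-TZVP//B3LYP-D3(BJ)/def2-SVP in the gas phase.

B: Where does the step lead?

A: The step shows a reaction energy that comes to -21.4 kcal/mol in electronic energy between the minima at the two ends of the path at ωB97M-V/def2-TZVP//B3LYP-D3(BJ)/def2-SVP in the gas phase. The same step shows a reaction energy that comes to -16.8 kcal/mol in electronic energy between the minima at the two ends of the path at B3LYP-D3(BJ)/def2-SVP in the gas phase.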